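The forecaster could see the two drawn reactants, the drawn product, the list of bonds that change and the question asked; no energy, no length and no bond order of the calculation lay before it. To name the molecules: partner A is `CC(C)(C)[N:7]=[N+:9]=[N-:1]`, which bears N1, N7 and N9, and partner B is `C/[CH:8]=[CH:2]/C=O`, which bears C2 and C8. In partner A the tert-butyl group stands on N7, N9 is the middle nitrogen with the formal positive charge, and N1 is the terminal nitrogen with the formal negative charge. In partner B the methyl group stands on C8 and the aldehyde group on C2. The product `C[C@H:8]1[N:1]=[N:9][N:7](C(C)(C)C)[C@@H:2]1C=O` contains a five-membered ring, and to reach it N7-C2 forms and N1-C8 forms, while C2-C8 and N7-N9 each drop to a single bond.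

The forecaster reasoned that the three nitrogens would add across the carbon-carbon double bond in a single kinetic event. It reasoned that the aldehyde group should pull electron density out of the double bond. The forecaster thought that the filled orbital of the three-nitrogen unit would have its biggest lobe on the terminal nitrogen (a mistake, since in an azide that lobe lies on the substituted nitrogen, here N7), and that the empty orbital of the other molecule would have its biggest lobe on the carbon that bears the methyl group. From that pairing it expected the bond at the terminal nitrogen to be the shorter of the two forming contacts at the saddle point. The other contact should, in the forecaster's view, be hampered by the tert-butyl group on one side and the aldehyde group on the other. The methyl group was expected to be a mild drag that would not reverse this ordering. For the barrier the forecaster judged an alkyl-substituted dipole of this kind to be sluggish, and it expected the aldehyde group to soften the climb while the cost of organising two molecules would add to it. Both forming contacts should still be long at the saddle point, and the forecaster concluded that such a geometry would lie about midway between the two ends of the path.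

The calculation comes next, geometry first. The reacting atoms form a ring of five atoms at the saddle point, with the aldehyde carbonyl group s-trans to the reacting C2-C8 double bond, and the path runs in one stage. The optimised structure has an N7-C2 distance of 2.13 Å at the transition state, against an N7-C2 distance of 1.47 Å at the product end of the path. On this contact, the blind forecast of 2.36 Å for N7-C2 at the transition state was 0.23 Å too long. At the other end of the ring the same structure shows an N1-C8 distance of 2.00 Å, and an N1-C8 distance of 1.49 Å at the product end of the path is what it becomes in the ring. The blind forecast of 2.12 Å for N1-C8 at the transition state was 0.12 Å too long, which counts as a hit.

How far have the bonds come by then? A convention is needed here: bond orders are Wiberg bond orders in the IAO basis and charges are IAO charges, at B3LYP-D3(BJ)/def2-SVP. By that count, N7-C2 stands at 34% of its change in bond order at the transition state, and N1-C8 stands at 46% of its change in bond order. The bond between the two carbons shows a bond order of 1.40 for C2-C8. Also, on average the two forming bonds stand at 40% of their change in bond order. As for the place of the saddle point along the path, the blind forecast that the transition state would be central holds: this is a central transition state.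

The energies remain, and their convention is this: unless something else is named, an energy here is a free energy (harmonic, 1 atm) at ωB97M-V/def2-TZVP on geometries from B3LYP-D3(BJ)/def2-SVP in the gas phase, and a barrier is counted from the complex of the two partners. Seen from the separated molecules, the 24.8 kcal/mol of electronic energy to distort partner A, the 10.2 kcal/mol of electronic energy to distort partner B and the electronic interaction energy of -21.9 kcal/mol between them add up to the barrier of 13.1 kcal/mol in electronic energy above the separated molecules at B3LYP-D3(BJ)/def2-SVP in the gas phase. The ring closure comes with a -12.5 kcal/mol reaction energy in free energy (harmonic, 1 atm) between the minima at the two ends of the path at ωB97M-V/def2-TZVP//B3LYP-D3(BJ)/def2-SVP in the gas phase. The climb to the saddle point comes out as a 28.7 kcal/mol barrier in free energy (harmonic, 1 atm) above the complex of the two partners at ωB97M-V/def2-TZVP//B3LYP-D3(BJ)/def2-SVP in the gas phase. Set against that value, the blind forecast of 22.0 kcal/mol for the barrier in free energy (harmonic, 1 atm) above the complex of the two partners at ωB97M-V/def2-TZVP//B3LYP-D3(BJ)/def2-SVP in the gas phase was 6.7 kcal/mol too low.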